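The question: which bonds are made and broken in `COC[CH:1]=[CH2:5].N#Cc1cccc([C:3](=[O:2])[O:10][OH:9])c1>>COC[C@@H:1]1[CH2:5][O:9]1.N#Cc1cccc([C:3]([OH:2])=[O:10])c1`, and how high is the barrier to that change?

As drawn, from left to right, this step is an epoxidation of an alkene by a peracid (the Prilezhaev reaction).

Three bonds have to be made: C5-O9 forms, C1-O9 forms and H9-O2 forms. Two have to be broken: O9-H9 breaks and O9-O10 breaks. Three others change their order: C5-C1 drops to a single bond, O10-C3 rises to a double bond and C3-O2 drops to a single bond.

The alkene is allyl methyl ether. Its double bond joins C1 and C5. C5 is a methylene end and bears two hydrogens. C1 bears one hydrogen and a methylene carbon, and that carbon carries the methoxy group. The peracid has a benzene ring with two substituents meta to each other: the cyano group and the peracid group, which is joined to the ring through C3. C3 is double-bonded to O2 and single-bonded to O10; O10 is bonded to O9, and O9 carries H9. The chain from O2 through C3, O10 and O9 to H9 holds all five named atoms of the peracid. O9 is the oxygen that passes to the alkene, and H9 passes to O2, at the other end of that chain. The benzene ring, the cyano group and the methoxy group keep all their bonds as drawn.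

New in the products are the three-membered ring of C1, C5 and O9, an epoxide in which C5 bears two hydrogens and C1, a drawn stereocentre, bears one hydrogen and the methoxymethyl group, and a carboxylic acid group in which C3 carries O10 as its carbonyl oxygen and O2 as its hydroxyl oxygen with H9.

Both barriers count from the separated molecules, at B3LYP-D3(BJ)/def2-SVP, with geometries and harmonic frequencies of that level, as ideal gases at 298.15 K and 1 atm each; in this class two molecules meet at the saddle point. A Gibbs free energy of activation adds to the electronic barrier the changes in zero-point energy, thermal enthalpy and, times minus the temperature, entropy. 10.1 kcal/mol in electronic energy, 22.3 kcal/mol in free energy: a correction of +12.2 kcal/mol. The entropy term alone comes to +12.1 kcal/mol: at the saddle point two molecules move as one unit, and free motion has turned into vibration. Over 177 counted reactions of the class: a median of +10.8 kcal/mol, +10.2 kcal/mol to +11.8 kcal/mol for four in five; here it lies over that range. What to try on a further reaction of the class: add 10.8 kcal/mol, allow a margin of 1.0 kcal/mol; at least four cases in five stayed inside that. Here: 10.1 kcal/mol plus 10.8 kcal/mol makes 20.9 kcal/mol, against 22.3 kcal/mol computed: 1.4 kcal/mol apart, outside the margin.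

How often such an estimate holds was counted on some computed cases of the class; for further cases it may hold less often.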